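One bond has to be made and one has to be broken in `FC(F)(F)/[C:9](=[CH:6]/[C:8](c1ccco1)=[O:7])[O:3][SiH3:1]>>FC(F)(F)[C:9](/[CH:6]=[C:8](/c1ccco1)[O:7][SiH3:1])=[O:3]`: O7-Si1 forms and O3-Si1 breaks. The step drawn here, read from left to right, is a 1,5-shift of a silyl group between the two oxygens of a silyl enol ether of a 1,3-dicarbonyl compound.

Read the left side of the arrow atom by atom. Si1 carries three hydrogens and is bound to O3. O3 stands on C9, and C9 also bears the trifluoromethyl group. C9 is joined by a double bond to C6, which carries one hydrogen. C6 is joined to C8, and C8 holds the furan ring and the carbonyl oxygen O7. The chain O3, C9, C6, C8, O7 therefore links the two oxygens through three carbons, and the silyl group has to pass from one end of that chain to the other.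

On the right side of the arrow the same chain has its double bonds elsewhere. C9-O3 rises to a double bond and C6-C9 drops to a single bond. C8-C6 rises to a double bond and O7-C8 drops to a single bond. The trifluoromethyl group stays on C9, now a ketone carbon, and the furan ring stays on C8, now a carbon of the silyl enol ether. Si1 is the one atom that changes its oxygen neighbour.

What remains open concerns the energy along the way and the place of the transition state on it, and these matters can be taken one at a time. Unless something else is named, an energy here is an electronic energy at B3LYP-D3(BJ)/def2-SVP in the gas phase, and a barrier is counted from the minimum at the reactant end of the path. The bond orders are of Wiberg's kind, in the IAO basis. The path has a single stage.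

For Si1, O3 and O7 the calculation finds that at 2% of the stretch of the path in which the bonds change the electronic energy at B3LYP-D3(BJ)/def2-SVP in the gas phase is 0.5 kcal/mol above the minimum at the reactant end of the path, with O7-Si1 at 2.39 Å (bond order 0.15), O3-Si1 at 1.74 Å (0.67).

Where does the transition state lie? The transition state comes at 51% of the stretch of the path in which the bonds change.

How far have the bond changes come there? Judged by how far the bond changes have come at the transition state, 50% on average (under 40% early, over 60% late), the transition state is central; the per cent of the stretch says where it lies on the way, which is another measure.

How high is the transition state? The calculation gives a barrier in electronic energy above the minimum at the reactant end of the path at B3LYP-D3(BJ)/def2-SVP in the gas phase that comes to 5.7 kcal/mol. Right beside it stands a barrier in electronic energy above the minimum at the reactant end of the path at ωB97M-V/def2-TZVP//B3LYP-D3(BJ)/def2-SVP in the gas phase that comes to 5.7 kcal/mol.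

Turning to Si1, O7 and O3 beyond the transition state, the computed path has it that at 100% of the stretch of the path in which the bonds change the electronic energy at B3LYP-D3(BJ)/def2-SVP in the gas phase is 0.6 kcal/mol above the minimum at the reactant end of the path, with O7-Si1 at 1.74 Å (bond order 0.68), O3-Si1 at 2.39 Å (0.15). For the step as drawn, the calculation arrives at a reaction energy in electronic energy between the minima at the two ends of the path at B3LYP-D3(BJ)/def2-SVP in the gas phase that comes to 0.3 kcal/mol.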